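How far apart do two kinds of calculation place the barrier of the step below, and what allowance does that leave for a next step of its class? In `CC(C)(C(F)(F)F)[C:6]#[CH:1]`, C6 carries a quaternary carbon, and that carbon bears two methyl groups and a trifluoromethyl group; C1, the alkyne end, carries one hydrogen. The partner `C1CO[BH:5]O1` is a five-membered ring of one boron, two oxygens and two methylene carbons. B5 stands between the two oxygens and carries H5. Drawn as one step, the reaction is `CC(C)(C(F)(F)F)[C:6]#[CH:1].C1CO[BH:5]O1>>CC(C)(C(F)(F)F)[C:6](=[CH2:1])[B:5]1OCCO1`. The step drawn here, read from left to right, is a hydroboration of an alkyne by a free monomeric borane, boron and hydrogen adding to one side over four centres. Three drawn bonds change: C6-B5 forms, C1-H5 forms, and B5-H5 breaks. C6-C1 is drawn triple in the alkyne and double in the product. New in `[CH2:1]=[C:6]([B:5]1OCCO1)C(C)(C)C(F)(F)F` are the two bonds at the former alkyne carbons: C6 now bears boron and the quaternary carbon, and C1 is a methylene end that bears two hydrogens, the former H5 and its own. Electronic energies in the gas phase, barriers from the separated molecules; both levels on geometries from B3LYP-D3(BJ)/def2-SVP. From M06-2X/def2-TZVP to ωB97M-V/def2-TZVP this step's barrier goes from 33.4 kcal/mol to 32.8 kcal/mol: by -0.6 kcal/mol. Its class, 67 steps computed alike, has a median of -0.5 kcal/mol for that change, with eight of ten from -1.3 kcal/mol to -0.2 kcal/mol: this step lies inside that span. In the median the class hardly moves, by -0.5 kcal/mol: what matters is the allowance; the barrier at ωB97M-V/def2-TZVP of a next step computed alike is estimated by its barrier at M06-2X/def2-TZVP with the class's median added, give or take 0.8 kcal/mol: the sum lay that near in eight of ten or more of the steps counted. With nothing added this step's barriers at M06-2X/def2-TZVP and at ωB97M-V/def2-TZVP lie 0.6 kcal/mol apart; the sum with the median, 32.9 kcal/mol, is 0.1 kcal/mol off, within the allowance. This step does not belong to the 67 steps counted.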